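Let us put the step on the board: `c1c(nc(c2n1c(-c1cn[nH]c1)cn2)Nc1snc(c1)CN1CC[N:5](C)CC1=O)C.[CH3:4][Br:6]>>[CH3:4][N+:5]1(C)CC(=O)N(Cc2nsc(Nc3c4ncc(-c5cn[nH]c5)n4cc(C)n3)c2)CC1.[Br-:6]`. The bond N5-C4 has to form and the bond C4-Br6 has to break; those are the two changes as drawn. As drawn, the step is an SN2 attack on an alkyl halide by a tertiary amine.

Now what sits on the reacting atoms? N5 is a nitrogen of a six-membered ring. It carries a methyl group and two ring methylene carbons, and one of those methylene carbons is bonded to the carbonyl carbon of the ring. C4 carries three hydrogens and Br6. In the product N5 bears four carbons and a formal positive charge, and Br6 stands apart as bromide with a formal negative charge.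

That leaves us with open questions. How far are N5 and C4 from each other at the transition state, and how far is Br6 from C4? How much bond does each pair have there? Which partner gives electrons? How high is the climb?

We take the lengths together. For scale, we have C4-Br6 of length 1.95 Å at the reactant end of the path and an N5-C4 distance of 1.50 Å in the path's last minimum. Against those two, the saddle point has lengths of 1.97 Å for N5-C4 and 2.46 Å for C4-Br6 at the saddle.

Next comes the bonding at the same point. Here Wiberg bond orders and charges were computed with GFN2-xTB. We find an N5-C4 bond order of 0.38 at the saddle and a C4-Br6 bond order of 0.56.

Now the electrons, between the substrate and the bromomethane. The substrate has given up charge at the transition state, and the bromomethane has taken up charge at the transition state.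

That leaves the height. OrbMol v2 (a neural network potential) provided both energies and geometries. For this question, the scale is gas-phase electronic energy, from the partners' complex, unless said otherwise. The calculation finds a barrier that comes to 23.9 kcal/mol. The barrier is that of a single starting conformer. The potential aims to copy ωB97M-V with def2-TZVPD.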